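`C/[CH:8]=[CH:5]/[CH:9]=[CH2:11].O=C1C=CC(=O)[CH:2]=[C:1]1F`
`C/[CH:8]=[CH:5]/[CH:9]=[CH2:11].O=C1C=C(F)C(=O)[CH:3]=[CH:4]1`

Let us put the fork on the board. The starting structures are the same every time: the diene `C/[CH:8]=[CH:5]/[CH:9]=[CH2:11]` and the fluorinated quinone `O=C1C=CC(=O)C(F)=C1`. The diene carries a methyl group on C8 and ends in a methylene at C11. The quinone ring has two carbon-carbon double bonds to offer. One of them joins C1, which bears the fluorine, to C2; we see it in `O=C1C=CC(=O)[CH:2]=[C:1]1F`. The other joins C3 to C4, both bearing hydrogen, as in `O=C1C=C(F)C(=O)[CH:3]=[CH:4]1`, with C3 next to the carbonyl on the fluorine side.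

Each path makes two new bonds, one from C11 and one from C8, and the reacting atoms form a ring of six atoms at the transition state. What differs is three things: which double bond of the quinone is used, which of its two carbons meets C11, and whether the approach is endo or exo. That gives eight paths. Paths 8 and 7 form C11-C2 and C8-C1, exo and endo in that order. Paths 6 and 5 form C11-C1 and C8-C2, again exo and endo. Paths 4 and 3 form C11-C3 and C8-C4, exo and endo. Paths 2 and 1 form C11-C4 and C8-C3, exo and endo. For the full picture of one of them, path 8 is `C/[CH:8]=[CH:5]/[CH:9]=[CH2:11].O=C1C=CC(=O)[CH:2]=[C:1]1F>>C[C@H:8]1[CH:5]=[CH:9][CH2:11][C@@H:2]2C(=O)C=CC(=O)[C@:1]12F`.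

What do we want to know? How long are the two new bonds at each saddle point, how far has each come, and how high is each barrier?

We begin with geometry, on the fluorinated double bond. The optimised saddle point of the exo path has 2.02 Å for C11-C2 and 2.53 Å for C8-C1 at the transition state of path 8. Its endo partner has 1.97 Å for C11-C2 and 2.60 Å for C8-C1 at the transition state of path 7. With the orientation turned round, we find 2.11 Å for C11-C1 and 2.36 Å for C8-C2 at the transition state of path 6, and then 2.07 Å for C11-C1 and 2.32 Å for C8-C2 at the transition state of path 5.

Now the double bond that carries only hydrogens. Here the structures show 2.13 Å for C11-C3 and 2.37 Å for C8-C4 at the transition state of path 4 and 2.09 Å for C11-C3 and 2.35 Å for C8-C4 at the transition state of path 3. For the remaining pair, C11-C4 at the transition state of path 2, 2.08 Å, is shorter than C8-C3, 2.45 Å, and C8-C3 at the transition state of path 1, 2.55 Å, is longer than C11-C4, 2.00 Å.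

How far have the bonds come? A word on the measure: the bond orders are of Wiberg's kind, in the IAO basis, at B3LYP-D3(BJ)/def2-SVP. On that measure, C11-C2 stands at 49% of its change in bond order at the transition state of path 8, while C8-C1 stands at 24% of its change in bond order. Accordingly, at the transition state of path 8, C11-C2 is further along than C8-C1. For the endo relative, at the transition state of path 7, C8-C1 is less advanced than C11-C2. On the other double bond, at the transition state of path 1, C11-C4 is further along than C8-C3, and at the transition state of path 2, C8-C3 is less advanced than C11-C4. As for the place of the saddle points along the way, the transition state is early in all eight paths.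

Now we need energies, and a convention for them: what follows is electronic energy at ωB97M-V/def2-TZVP on geometries from B3LYP-D3(BJ)/def2-SVP in the gas phase wherever nothing else is named, with each barrier counted from the separated molecules. Path 8 has a barrier of 16.8 kcal/mol in electronic energy above the separated molecules at ωB97M-V/def2-TZVP//B3LYP-D3(BJ)/def2-SVP in the gas phase on path 8. Path 4 comes to a barrier of 14.5 kcal/mol in electronic energy above the separated molecules at ωB97M-V/def2-TZVP//B3LYP-D3(BJ)/def2-SVP in the gas phase on path 4. Next on the board is path 7, where going from path 7 to path 1 lowers the barrier in electronic energy above the separated molecules at ωB97M-V/def2-TZVP//B3LYP-D3(BJ)/def2-SVP in the gas phase by 2.6 kcal/mol, from 13.4 kcal/mol to 10.8 kcal/mol. Path 6 shows a barrier of 15.6 kcal/mol in electronic energy above the separated molecules at ωB97M-V/def2-TZVP//B3LYP-D3(BJ)/def2-SVP in the gas phase on path 6. Setting endo against exo on C3 and C4, the barrier in electronic energy above the separated molecules at ωB97M-V/def2-TZVP//B3LYP-D3(BJ)/def2-SVP in the gas phase on path 4, 14.5 kcal/mol, is higher than that on path 3, 11.4 kcal/mol. Across the two double bonds, the barrier in electronic energy above the separated molecules at ωB97M-V/def2-TZVP//B3LYP-D3(BJ)/def2-SVP in the gas phase on path 5, 14.1 kcal/mol, and that on path 4, 14.5 kcal/mol, are about the same. Path 2 has a barrier of 14.0 kcal/mol in electronic energy above the separated molecules at ωB97M-V/def2-TZVP//B3LYP-D3(BJ)/def2-SVP in the gas phase on path 2. Over all eight we have a range of 6.0 kcal/mol between the lowest and the highest value of the barrier in electronic energy above the separated molecules at ωB97M-V/def2-TZVP//B3LYP-D3(BJ)/def2-SVP in the gas phase in the series.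

Which two do we look at for the verdict? In the calculation, the barrier in electronic energy above the separated molecules at ωB97M-V/def2-TZVP//B3LYP-D3(BJ)/def2-SVP in the gas phase of path 3 and that of path 1 lie 0.6 kcal/mol apart, which counts as about the same. On the verdict itself, path 1 and path 3 lie too close to name a winner.

Now the reaction energies. Path 1 has a reaction energy on path 1 of -42.3 kcal/mol in electronic energy between the separate, relaxed molecules of the two sides at ωB97M-V/def2-TZVP//B3LYP-D3(BJ)/def2-SVP in the gas phase. Path 6 has a reaction energy on path 6 of -45.0 kcal/mol in electronic energy between the separate, relaxed molecules of the two sides at ωB97M-V/def2-TZVP//B3LYP-D3(BJ)/def2-SVP in the gas phase. Does the reaction energy go along with the barrier here?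

Among the eight paths, in every pair that differs in both, the lower barrier in electronic energy above the separated molecules at ωB97M-V/def2-TZVP//B3LYP-D3(BJ)/def2-SVP in the gas phase goes with the higher reaction energy between the separate, relaxed molecules of the two sides; in seven further pairs the barrier differs though the reaction energy does not.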